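Start with what is attached. In `O=C([C+]([CH:4]=[CH2:8])[CH:9]=[CH2:1])C(F)(F)F>>O=C(C1=[CH:9][CH2:1][CH2:8][CH+:4]1)C(F)(F)F` the carbon that carries the formal positive charge has no label and holds three groups: two vinyl groups and a trifluoroacetyl group. The step drawn here, read from left to right, is a 4 pi electrocyclic ring closure of a pentadienyl cation.

The two vinyl groups are the arms of the chain that reacts. One arm runs from C4 to C8, with C4 on the charged carbon and C8 a methylene end. The other runs from C9 to C1, with C9 on the charged carbon and C1 a methylene end. Read along the chain, the five carbons are C8, C4, the charged carbon, C9 and C1, with a double bond in each arm and the charge in the middle. C4 and C9 each carry one hydrogen. C8 and C1 carry two hydrogens each and no substituent. The trifluoroacetyl group sits on the middle carbon of the chain: its carbonyl carbon is bonded directly to that atom, and the trifluoromethyl group stands on the carbonyl carbon, two bonds out from the chain.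

One bond forms, C8-C1, between the two methylene ends. C8-C4 drops to a single bond, and C9-C1 drops to a single bond. The product holds a new five-membered carbon ring. In it C8 and C1 are ring methylene groups joined to each other, C4 bears the formal positive charge and its one hydrogen, and C9 is an alkene carbon of the ring, double-bonded to the carbon that still holds the trifluoroacetyl group.

Gas phase, electronic energies, barriers from the reactant at its lowest located minimum; the geometries come from B3LYP-D3(BJ)/def2-SVP. -0.2 kcal/mol: by so much this step's barrier moves from B3LYP/def2-SVP, 6.6 kcal/mol, to B3LYP-D3(BJ)/def2-SVP, 6.4 kcal/mol. Of its class 39 steps are computed alike: for them that move has a median of -1.1 kcal/mol, and eight of ten lie between -2.4 kcal/mol and -0.2 kcal/mol: this step lies at the upper edge of that span. For a next step of this class computed alike: add the class's median to the barrier at B3LYP/def2-SVP and allow for 1.3 kcal/mol: so near the sum came to the barrier at B3LYP-D3(BJ)/def2-SVP in eight of ten or more of these steps. For this step too the sum came within the allowance: 5.5 kcal/mol, 0.9 kcal/mol from its barrier at B3LYP-D3(BJ)/def2-SVP.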